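The forecaster could see the drawn structures and the bonds that change, and no number from the calculation. The drawing was this: `n12c(ccc[n:4]2)c(C(OC)=O)c(c1C(c1ccc(cc1)Cl)=O)C(OC)=O.[CH3:2][Br:1]>>c1(c(C(OC)=O)c2ccc[n+:4]([CH3:2])n2c1C(c1ccc(Cl)cc1)=O)C(OC)=O.[Br-:1]`. In kind, the step is an SN2 attack on an alkyl halide by a pyridine-type ring nitrogen. The substrate is a fused bicyclic heteroarene, a six-membered ring and a five-membered ring sharing a bridgehead nitrogen. The five-membered ring carries two methyl ester groups and an aroyl ketone with a chlorine on its benzene ring. N4 is the ring nitrogen bonded to the bridgehead nitrogen. In the bromomethane, the methyl carbon C2 carries Br1. In the step, N4-C2 forms and C2-Br1 breaks. Two neutral molecules go in, and a cation and a bromide ion come out.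

The forecaster reasoned that charges separating with nothing around them should push the barrier up. The forecaster judged N4 a poor nucleophile, since it pictured the bridgehead nitrogen, the ester groups and the aroyl ketone drawing electron density from the ring system. The forecaster assumed a simple pyridine-type nitrogen with bromomethane as its base figure and judged that an allowance should go on top for this deactivation and for the aroyl group near N4. It reasoned that a weak nucleophile should push the transition state late. The forecaster expected a stretched carbon-bromine bond and a forming N4-C2 bond clearly longer than its final length.

Now for the calculation. The source of both energies and geometries is OrbMol v2, a neural network potential. The zero is the complex of both partners, in gas-phase electronic energy, if nothing else is said. This step has a barrier that comes to 42.3 kcal/mol. The blind guess of 28.0 kcal/mol for the barrier lies 14.3 kcal/mol under the calculated value. The path was followed from a single initial conformer.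

Next comes the saddle point itself. GFN2-xTB gave the Wiberg bond orders and the charges. The three reacting atoms make an angle N4-C2-Br1 of 179° at the transition state. The two changing bonds show a bond order of 0.51 for N4-C2 at the saddle point and a bond order of 0.41 for C2-Br1. Between the two partners, the substrate has given up charge at the transition state, and the bromomethane has taken up charge at the transition state.

The bond to bromine comes next, with a C2-Br1 length of 1.94 Å at the reactant end of the path and C2-Br1 measuring 2.57 Å at the transition state. The forecast of 2.48 Å for C2-Br1 is 0.09 Å shorter than the calculated value. The new bond to the ring nitrogen appears as N4-C2 measuring 1.49 Å in the path's last minimum, and the saddle point has an N4-C2 distance of 1.83 Å at the transition state. The forecast of 2.00 Å for N4-C2 is 0.17 Å longer than the calculated value. The potential stands in for ωB97M-V in def2-TZVPD.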